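Notes to self on this sulfine step, so I can rebuild the reasoning later. The forecaster could see the structures, the list of bonds that change, the level, the medium and what was asked. It could see no number from the calculation: no energy, no length, no charge.

The step as drawn: `C1COC(/[CH:8]=[S+:6]/[O-:1])O1.FC(F)(F)[C:4]#[CH:2]>>FC(F)(F)[C:4]1=[CH:2][O:1][S:6][C@H:8]1C1OCCO1`.

As drawn, from left to right, this step is a 1,3-dipolar cycloaddition of a sulfine (a thiocarbonyl oxide) to an alkyne.

Partner A is `[O-:1]/[S+:6]=[CH:8]/C1OCCO1`, which bears O1, S6 and C8, and partner B is `[CH:2]#[C:4]C(F)(F)F`, which bears C2 and C4.

Reading the structures first. In partner A, C8 carries one hydrogen and the dioxolane ring, and it is double-bonded to S6. S6 is bonded to O1, and as drawn S6 has the plus charge and O1 the minus charge. In partner B, C4 and C2 are the two carbons of the triple bond. The trifluoromethyl group sits on C4 and the hydrogen on C2. Two bonds form, C8-C4 and O1-C2, so a five-membered ring closes through O1, S6, C8, C4 and C2. C8-S6 drops to a single bond, and C4-C2 drops to a double bond. As drawn, O1 and S6 stay joined, the formal charges are gone from the product, and C8 is a stereocentre that still bears the dioxolane ring.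

Now the forecast. The forecaster thought the trifluoromethyl group should lower the empty orbital of the alkyne and make it a good acceptor toward the sulfine carbon. It assumed that the saturated ring on C8 would donate only mildly. It reasoned that the sulfine carbon should be the most nucleophilic end and that the oxygen end should be a poorer donor. From that it expected C8-C4 to be the shorter contact at the transition state and O1-C2 the longer one. The forecaster expected both contacts to stay long relative to the final bonds and the alkyne to be only slightly bent. It concluded that the transition state should sit early. The forecaster thought an alkyne should be a somewhat poorer partner than an alkene. It argued that the acceptor group and the reactivity of a sulfine should offset that and keep the barrier down.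

On to the calculation, one question at a time. What does the path look like? In the calculation, the path has a single stage.

How long are the two new contacts at the saddle point? The carbon-carbon one comes first, and the optimised structure has C8-C4 measuring 2.31 Å at the transition state. The forecast of 2.20 Å for C8-C4 came out 0.11 Å too short, which counts as a hit. The finished ring then has C8-C4 measuring 1.51 Å at the product end of the path.

Next the oxygen-carbon contact, with O1-C2 measuring 2.05 Å at the transition state. The forecast of 2.40 Å for O1-C2 came out 0.35 Å too long. The guess that C8-C4 would be the shorter contact did not hold: O1-C2 is the shorter one at the transition state. For comparison, the ring has O1-C2 measuring 1.34 Å at the product end of the path.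

The bond orders are of Wiberg's kind, in the IAO basis and the charges are IAO charges, at B3LYP-D3(BJ)/def2-SVP. So how far have the bonds come? The saddle point has C8-C4 with a bond order of 0.29 at the transition state, along with O1-C2 with a bond order of 0.34. Among the bonds already present stand C8-S6 with a bond order of 1.39, C4-C2 with a bond order of 2.47 and O1-S6 with a bond order of 1.15. Expressed as progress, C8-C4 stands at 29% of its change in bond order, and O1-C2 stands at 29% of its change in bond order. O1-C2 and C8-C4 are about equally far along at the transition state. The blind forecast that the transition state would be early holds: this is an early transition state.

Where does the charge sit? The sulfine carbon has -0.41 e on C8 at the reactant end of the path, set against -0.31 e on C8 at the transition state. For the oxygen the pair is -0.78 e on O1 at the reactant end of the path and -0.67 e on O1 at the transition state. On the alkyne carbons, one pair is -0.11 e on C4 at the reactant end of the path and -0.16 e on C4 at the transition state. The other pair is -0.11 e on C2 at the reactant end of the path and -0.06 e on C2 at the transition state. Partner by partner, partner A has given up 0.05 e of charge at the transition state, and partner B has taken up 0.05 e of charge at the transition state.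

Where do the frontier orbitals lie? Partner A has the HOMO of partner A at -7.0 eV at B3LYP-D3(BJ)/def2-SVP and the LUMO of partner A at -2.3 eV at B3LYP-D3(BJ)/def2-SVP. Partner B has the HOMO of partner B at -8.9 eV at B3LYP-D3(BJ)/def2-SVP and the LUMO of partner B at -0.3 eV at B3LYP-D3(BJ)/def2-SVP. The gap from the HOMO of partner A to the LUMO of partner B at B3LYP-D3(BJ)/def2-SVP, 6.7 eV, and the gap from the HOMO of partner B to the LUMO of partner A at B3LYP-D3(BJ)/def2-SVP, 6.6 eV, are about the same.

Now the energies. Unless something else is named, an energy here is an electronic energy at ωB97M-V/def2-TZVP on geometries from B3LYP-D3(BJ)/def2-SVP in the gas phase, and a barrier is counted from the separated molecules.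

What does each partner pay to reach its transition-state shape? The electronic distortion energy of partner A at B3LYP-D3(BJ)/def2-SVP in the gas phase, 10.0 kcal/mol, and that of partner B, 10.3 kcal/mol, are about the same. Opposite these stands an electronic interaction energy of -14.2 kcal/mol between the two distorted partners at the transition state at B3LYP-D3(BJ)/def2-SVP in the gas phase.

What does the whole step come to? The calculation has a -64.2 kcal/mol reaction energy in electronic energy between the separate, relaxed molecules of the two sides at ωB97M-V/def2-TZVP//B3LYP-D3(BJ)/def2-SVP in the gas phase.

Last, the climb itself. One figure is a 6.0 kcal/mol barrier in electronic energy above the separated molecules at B3LYP-D3(BJ)/def2-SVP in the gas phase. The other figure is a 16.8 kcal/mol barrier in electronic energy above the separated molecules at ωB97M-V/def2-TZVP//B3LYP-D3(BJ)/def2-SVP in the gas phase. The blind forecast of 13.0 kcal/mol for the barrier in electronic energy above the separated molecules at ωB97M-V/def2-TZVP//B3LYP-D3(BJ)/def2-SVP in the gas phase came out 3.8 kcal/mol too low.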